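`COC(=O)[C:3](C#N)=[N+:2]=[N-:6].CC[C:5](C)=[S:7]`

Which of the two new ring bonds has come further by the transition state, C3-S7 or N6-C5? Start with the step you have in front of you: `COC(=O)[C:3](C#N)=[N+:2]=[N-:6].CC[C:5](C)=[S:7]>>CC[C@:5]1(C)[N:6]=[N:2][C@:3](C#N)(C(=O)OC)[S:7]1`

The step drawn here, read from left to right, is a 1,3-dipolar cycloaddition of a diazo compound to a thiocarbonyl group.

Partner A is `COC(=O)[C:3](C#N)=[N+:2]=[N-:6]`, which bears N2, C3 and N6, and partner B is `CC[C:5](C)=[S:7]`, which bears C5 and S7.

Read the drawing atom by atom. In partner A, C3 carries an ester group and a cyano group and is double-bonded to N2, and N2 is double-bonded to N6. N2 bears a formal positive charge and N6 a formal negative charge. In partner B, C5 carries a methyl group and an ethyl group and is double-bonded to S7. Two bonds form, C3-S7 and N6-C5, and they close a ring of five atoms: C3, N2, N6, C5 and S7. C3-N2 drops to a single bond, and S7-C5 drops to a single bond. What, then, do you need to ask? How long are the new contacts at the saddle point, and how much bonding has each one gained?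

The optimised structure has lengths of 2.44 Å for C3-S7 and 2.08 Å for N6-C5 at the transition state. Before you compare bonds, note that the bond orders are of Wiberg's kind, in the IAO basis and the charges are IAO charges, at B3LYP-D3(BJ)/def2-SVP. At the saddle point you find C3-S7 with a bond order of 0.33 at the transition state and N6-C5 with a bond order of 0.39. Measured as progress, C3-S7 has covered 36% of the way to its product bond order, and N6-C5 has covered 39% of the way to its product bond order. That brings us back to the opening question: N6-C5 and C3-S7 are about equally far along at the transition state.

And the bonds that were already there? Here you read C3-N2 with a bond order of 1.20 at the transition state, S7-C5 with a bond order of 1.43 and N2-N6 with a bond order of 2.27.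

Where does this point lie between the two ends? This is an early transition state, and the path has a single stage.

How high is the climb? Note first that energies are given in free energy (harmonic, 1 M) at ωB97X-D/def2-TZVP//B3LYP-D3(BJ)/def2-SVP in the gas phase, unless something else is named, and a barrier is counted from the complex of the two partners. The calculation gives a barrier in free energy (harmonic, 1 M) above the complex of the two partners at ωB97X-D/def2-TZVP//B3LYP-D3(BJ)/def2-SVP in the gas phase that comes to 26.0 kcal/mol. Where does the step end? The path finishes with a reaction energy of -7.3 kcal/mol in free energy (harmonic, 1 M) between the minima at the two ends of the path at ωB97X-D/def2-TZVP//B3LYP-D3(BJ)/def2-SVP in the gas phase.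

Which pairing of frontier orbitals lies closer? Compare both directions: the gap from the HOMO of partner B to the LUMO of partner A at B3LYP-D3(BJ)/def2-SVP, 2.9 eV, is smaller than the gap from the HOMO of partner A to the LUMO of partner B at B3LYP-D3(BJ)/def2-SVP, 5.6 eV.

What does it cost to bend each partner into shape? For the two molecules, the electronic distortion energy of partner A at B3LYP-D3(BJ)/def2-SVP in the gas phase, 21.9 kcal/mol, is larger than that of partner B, 7.6 kcal/mol.

Now bring in the attraction between them: the 21.9 kcal/mol of electronic energy to distort partner A, the 7.6 kcal/mol of electronic energy to distort partner B and the electronic interaction energy of -21.8 kcal/mol between them add up to the barrier of 7.7 kcal/mol in electronic energy above the separated molecules at B3LYP-D3(BJ)/def2-SVP in the gas phase.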